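`N#Cc1ccc([N:1]=[N+:6]=[N-:2])cc1.C[C:9]([N+](=O)[O-])=[CH2:7]`

Five atoms make up the ring in which the bonds change: N1, N6 and N2 of an azide, and C7 and C9 of an alkene, as drawn in `N#Cc1ccc([N:1]=[N+:6]=[N-:2])cc1.C[C:9]([N+](=O)[O-])=[CH2:7]>>C[C@:9]1([N+](=O)[O-])[N:1](c2ccc(C#N)cc2)[N:6]=[N:2][CH2:7]1`. The azide is an aryl azide. Its benzene ring carries the chain of three nitrogens at one carbon and a cyano group at the carbon opposite. N1 is attached to the benzene ring, N6 stands in the middle of the chain with a formal positive charge, and N2 stands at its end with a formal negative charge. The alkene has three carbons and a nitro group. C7 is its methylene end, bearing two hydrogens and joined by a double bond to C9, the substituted carbon, which bears a methyl group and the nitro group. N1-C9 forms between the nitrogen that bears the aryl group and the substituted carbon, and N2-C7 closes between the end nitrogen and the methylene carbon, while C9-C7 drops to a single bond and N1-N6 drops to a single bond. The formal charges on N6 and N2 are gone in the product, which holds a new ring of five atoms. In that ring N1 bears the aryl group, and C9, now with four single bonds, is a stereocentre.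

This reaction's class has a card (the numbers of one class's reactions, counted together), which rests on 47 reactions of our own computing; each is, as drawn, a 1,3-dipolar cycloaddition of an azide to an alkene; these reactions all pair an azide with a 1,1-disubstituted alkene; where a reaction has more than one path, the card counts the one that bonds the substituted carbon of the alkene to the substituted nitrogen of the azide. A barrier counts from the separated molecules; all energies are electronic, at ωB97M-V/def2-TZVP//B3LYP-D3(BJ)/def2-SVP in the gas phase. With 18.1 kcal/mol as their median, eight of ten of the card's barriers fall between 16.1 kcal/mol and 21.1 kcal/mol. For a member left out, the estimate by the others' median lies 2.1 kcal/mol from its calculated barrier on the mean; it comes within two kcal/mol for 57% of the members. This reaction's own estimate, made without it, is 18.3 kcal/mol. Calculated, this reaction's barrier is 18.1 kcal/mol. Of the card's barriers eight in ten fill a range, and this one lies inside it. The estimate missed by 0.2 kcal/mol, too high; that is smaller than the card's mean error of 2.1 kcal/mol. At the saddle point, N1-C9 spans 2.15 Å to 2.27 Å over the card's middle eight tenths, is estimated at 2.20 Å and calculated at 2.19 Å; N2-C7 spans 1.99 Å to 2.12 Å over the card's middle eight tenths, is estimated at 2.06 Å and calculated at 1.99 Å. N1-C9 is the longer of the two forming bonds in the card's estimate and in the calculation alike.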